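The bonds to be made and broken are read from `C/[C:7](=[CH:3]/[CH:1]=[N:8]/C(F)(F)F)[O:5][SiH:2](C)C>>C[C:7](/[CH:3]=[CH:1]\[N:8](C(F)(F)F)[SiH:2](C)C)=[O:5]`: N8-Si2 forms and O5-Si2 breaks. The step drawn here, read from left to right, is a 1,5-shift of a silyl group from oxygen to nitrogen. The reactant is a silyl ether of an enol, an open chain in which O5 joins Si2 to C7. Along that chain it has a double bond at C3-C7, a single bond at C1-C3 and a double bond at N8-C1, which ends the chain at an imine nitrogen. The silicon atom carries one hydrogen and two methyl groups, C7 carries a methyl group, and N8 carries a trifluoromethyl group. The product is a methyl ketone with a nitrogen substituent on C1. O5 now stands as a carbonyl oxygen with no bond to silicon, and N8 has three single bonds, one of them to Si2. C7-O5 rises to a double bond, and C1-C3 rises to a double bond. N8-C1 drops to a single bond, and C3-C7 drops to a single bond. The drawing places O5 and C1 cis across C3-C7 in the reactant, and C7 and N8 cis across C1-C3 in the product. The class is one in which one molecule becomes another; a single level serves throughout, B3LYP-D3(BJ)/def2-SVP in the gas phase, for geometries and harmonic frequencies too; each reaction energy is the difference between the reactant and the product, each at its lowest located minimum: what the product side has, less what the reactant side has; each species counts as an ideal gas at 1 atm, 298.15 K. The correction of this step is +0.6 kcal/mol: its reaction energy is 2.1 kcal/mol in electronic energy and 2.7 kcal/mol in free energy. +0.3 kcal/mol is the entropy term by itself: with the count of molecules unchanged, translation carries over and rotation nearly so; beside the entropy term stands +0.3 kcal/mol of zero-point energy and thermal enthalpy. Whatever the class, over 14,077 computed steps in which one molecule becomes another, the largest with 26 non-hydrogen atoms, around a median of 0.0 kcal/mol, four in five of the corrections lie from -1.7 kcal/mol to +2.8 kcal/mol; a step of an unknown class can go by its electronic reaction energy alone, give or take 2.8 kcal/mol. For the 66 steps counted in this class alone the correction has a median of +1.4 kcal/mol and spans +0.3 kcal/mol to +2.5 kcal/mol in four cases of five; the step told here stands inside that range. The class's rule gives a further step's reaction energy in free energy as its electronic reaction energy plus 1.4 kcal/mol, give or take 1.1 kcal/mol, that range's farthest reach from its median; neither margin says how accurate a reaction energy is at this level: each measures the spread of the correction. Worked on this step, the rule by the count of molecules keeps 2.1 kcal/mol; computed: 2.7 kcal/mol; 0.6 kcal/mol apart, inside the count's margin of 2.8 kcal/mol. By the class's rule the estimate is 2.1 kcal/mol plus 1.4 kcal/mol, or 3.5 kcal/mol: a gap of 0.8 kcal/mol to the computed 2.7 kcal/mol, inside that rule's margin of 1.1 kcal/mol; here the coarser rule comes nearer.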